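Start with me at the reactant end of the path, where the ring is still closed. Here is the step as drawn: `C[C:9]1(C)[C:1](=O)[CH:4]=[C:3]1C1CC1>>C[C:9](C)=[C:3](C1CC1)[CH:4]=[C:1]=O`. Take the left side first. You are looking at a four-membered ring. Work around it with me, atom by atom. C1 is the carbonyl carbon, with its oxygen. C9 has four carbon neighbours: C1, C3 and the two methyl carbons. C3 bears the cyclopropyl group and is joined to C4 by the double bond of the ring. C4 carries the one hydrogen and is bonded to C1 by a single bond, and that completes the ring.

Now the right side. The four-membered ring is gone, and an open chain runs C9, C3, C4, C1. The cyclopropyl group stays on C3, the two methyl groups stay on C9, and the oxygen stays on C1. Compare the two sides bond by bond and write the changes down for yourself. C1-C9 breaks. C4-C3 drops to a single bond. C1-C4 rises to a double bond, and C3-C9 rises to a double bond. So C1 carries two double bonds on the right, one to C4 and one to oxygen.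

The step drawn here, read from left to right, is an electrocyclic ring opening of a cyclobutenone to a vinylketene.

You need two conventions for the walk along the path. Note that unless something else is named, an energy here is an electronic energy at B3LYP-D3(BJ)/def2-SVP in the gas phase and a barrier is counted from the minimum at the reactant end of the path. Note also that the bond orders are of Wiberg's kind, in the IAO basis and the charges are IAO charges. The path runs in one stage. The bond to keep your eye on is C1-C9.

Where does the transition state lie? The transition state comes at 49% of the stretch of the path in which the bonds change. Watch C1-C9 at that point: once 49% of the stretch of the path in which the bonds change lies behind, the electronic energy at B3LYP-D3(BJ)/def2-SVP in the gas phase has come to 27.7 kcal/mol above the minimum at the reactant end of the path; C1-C9 measures 2.11 Å (bond order 0.40).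

How high is the barrier? The calculation gives a barrier that comes to 27.7 kcal/mol in electronic energy above the minimum at the reactant end of the path at B3LYP-D3(BJ)/def2-SVP in the gas phase. Beside it stands a barrier that comes to 31.0 kcal/mol in electronic energy above the minimum at the reactant end of the path at ωB97M-V/def2-TZVP//B3LYP-D3(BJ)/def2-SVP in the gas phase.

How far has the breaking bond come at the transition state? Early or late is judged here by the bond order: the breaking bond has come 58% of its way at the transition state (early under 40%, late over 60%), which makes it central; the place on the way, in per cent of the stretch, is a second measure.

Stay with C1-C9 as you walk on: once 98% of the stretch of the path in which the bonds change lies behind, the electronic energy at B3LYP-D3(BJ)/def2-SVP in the gas phase has come to 17.0 kcal/mol above the minimum at the reactant end of the path; C1-C9 measures 2.58 Å (bond order 0.09). The path goes on beyond the point at 98% of that stretch: the energy there is still 14.1 kcal/mol above the minimum at the product end of the path. For the whole step you have a reaction energy of 2.9 kcal/mol in electronic energy between the minima at the two ends of the path at B3LYP-D3(BJ)/def2-SVP in the gas phase.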